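The question is how high the barrier of the step `C/[N+:4]([CH2-:2])=[CH:9]/C.C[C:5](CC#N)=[CH2:1]>>C[N:4]1[CH2:2][C@:5](C)(CC#N)[CH2:1][C@H:9]1C` stands, how long the two forming bonds are at the transition state, and where on the path that transition state lies.

The forecaster saw the structures, the bonds that change, the level and the medium; it saw no number of the calculation. As drawn, from left to right, this step is a 1,3-dipolar cycloaddition of an azomethine ylide to an alkene. Partner A is `[CH2-:2]/[N+:4](C)=[CH:9]\C`, which bears C2, N4 and C9, and partner B is `[CH2:1]=[C:5](C)CC#N`, which bears C1 and C5.

In partner A, N4 carries a methyl group and the formal positive charge. It stands between C2, a methylene end with the formal negative charge, and C9, which bears a methyl group and is drawn double-bonded to N4. In partner B, C1 is the methylene end of the double bond, and C5 carries a methyl group and a cyanomethyl group. The cyano group stands one methylene away from the double bond. Two bonds form, C9-C1 and C2-C5, and they close a five-membered ring made of N4, C2, C5, C1 and C9. The drawn double bonds C9-N4 and C1-C5 each drop to a single bond. In the product, C5 is a quaternary carbon.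

The forecaster reasoned that the alkene was essentially unactivated. It reasoned that the methylene insulated the cyano group from the double bond, and that this group could offer only weak inductive withdrawal. The forecaster thought that the high-lying orbital of the ylide would drive the reaction by donating into the alkene. The forecaster argued that the two substituents on C5 would add resistance. From these points the forecaster inferred a figure for the barrier. The forecaster expected C2-C5 to be the longer of the two distances because C5 was a quaternary carbon in the making. It expected C9-C1 to be the shorter one because C1 was the open methylene end and C9 the more substituted and, it thought, more electron-rich terminus; that last premise is probably mistaken, as the unsubstituted C2 is likely the more electron-rich end. The forecaster concluded that the transition state should lie early because the alkene was unactivated and the reaction strongly exothermic.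

The answer now goes through the calculation, energies first, then orbitals and charges, then the geometry.

What follows is electronic energy at ωB97M-V/def2-TZVP on geometries from B3LYP-D3(BJ)/def2-SVP in the gas phase, with each barrier counted from the complex of the two partners, wherever nothing else is named. The climb comes out as a 6.6 kcal/mol barrier at ωB97M-V/def2-TZVP//B3LYP-D3(BJ)/def2-SVP in the gas phase, in electronic energy, above the complex of the two partners. The blind forecast of 13.0 kcal/mol for the barrier in electronic energy above the complex of the two partners at ωB97M-V/def2-TZVP//B3LYP-D3(BJ)/def2-SVP in the gas phase came out 6.4 kcal/mol too high.

Over the full path the calculation finds a reaction energy of -61.8 kcal/mol at ωB97M-V/def2-TZVP//B3LYP-D3(BJ)/def2-SVP in the gas phase, in electronic energy, between the minima at the two ends of the path. The path runs in one stage. Each partner has its own change of shape to undergo on the way up, and the electronic distortion energy of partner A at B3LYP-D3(BJ)/def2-SVP in the gas phase, 8.2 kcal/mol, and that of partner B, 7.5 kcal/mol, are about the same. Against that stands an electronic interaction energy of -17.9 kcal/mol between the two distorted partners at the transition state at B3LYP-D3(BJ)/def2-SVP in the gas phase.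

The frontier orbitals are the next thing to look at. Partner A has the HOMO of partner A at -4.1 eV at B3LYP-D3(BJ)/def2-SVP and the LUMO of partner A at 0.2 eV at B3LYP-D3(BJ)/def2-SVP. Partner B has the HOMO of partner B at -7.5 eV at B3LYP-D3(BJ)/def2-SVP and the LUMO of partner B at -0.3 eV at B3LYP-D3(BJ)/def2-SVP. The gap from the HOMO of partner B to the LUMO of partner A at B3LYP-D3(BJ)/def2-SVP, 7.7 eV, is larger than the gap from the HOMO of partner A to the LUMO of partner B at B3LYP-D3(BJ)/def2-SVP, 3.8 eV.

Charge is the next matter. The bond orders are of Wiberg's kind, in the IAO basis and the charges are IAO charges, at B3LYP-D3(BJ)/def2-SVP. Partner A has given up 0.18 e of charge at the transition state, and partner B has taken up 0.18 e of charge at the transition state. The methylene end of partner A carries -0.40 e on C2 at the reactant end of the path and -0.30 e on C2 at the transition state. On the methylene end of partner B stand -0.29 e on C1 at the reactant end of the path and -0.33 e on C1 at the transition state.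

The saddle point itself is of the exo kind, and its reacting atoms form a ring of five atoms. It has a single imaginary frequency of 295i cm-1, and of the stretching of the two forming bonds in the imaginary mode, C9-C1 makes up 49%.

Now the two distances. Between C9 and C1 the optimised structure has a C9-C1 distance of 2.44 Å at the transition state. The forecast of 2.20 Å for C9-C1 came out 0.24 Å too short. At the other end of the ylide, the same structure has a C2-C5 distance of 2.51 Å. The forecast of 2.48 Å for C2-C5 came out 0.03 Å too short, which counts as a hit. C9-C1 at the transition state, 2.44 Å, is shorter than C2-C5, 2.51 Å. For comparison, the calculation has a C9-C1 distance of 1.55 Å at the product end of the path and a C2-C5 distance of 1.57 Å.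

The bond orders come last. The bond order of C9-C1 at the transition state, 0.27, and that of C2-C5, 0.24, are about the same. Inside the two partners the calculation shows a bond order of 1.31 for C9-N4 at the transition state, a bond order of 1.62 for C1-C5 and a bond order of 1.32 for C2-N4. C9-C1 has covered 26% of the way to its product bond order, and C2-C5 has covered 24% of the way to its product bond order. C9-C1 and C2-C5 are about equally far along at the transition state. The two forming bonds have made 25% of their change in bond order on average at the transition state. As for the position of the saddle point on the path, the blind forecast that the transition state would be early holds: the saddle point is early.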